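Which bonds change in this step, and how high is its barrier?

Let us read the drawing slowly, atom by atom, and leave the numbers for later. On the left stands `CCC[NH2+:9][BH3-:3]`. Its nitrogen, N9, carries a propyl chain, the hydrogen H9 and a second hydrogen, and it is bonded to the boron B3. That boron carries three hydrogens, and one of them is named H3. As drawn, N9 bears a positive formal charge and B3 a negative one. Beside it stands `FC[CH:8]=[O:7]`. Its carbon C8 bears one hydrogen, is double-bonded to the oxygen O7, and is joined on its other side to a methylene group that carries a fluorine atom. Written as one line, the step is `CCC[NH2+:9][BH3-:3].FC[CH:8]=[O:7]>>CCC[NH:9][BH2:3].FC[CH2:8][OH:7]`. As drawn, from left to right, this step is a transfer of two hydrogens from an amine borane to a carbonyl group.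

Now compare the two sides label by label. H9 leaves N9 and ends up on O7, so H9-N9 breaks and H9-O7 forms. H3 leaves B3 and ends up on C8, so B3-H3 breaks and H3-C8 forms. That makes two bonds that form and two that break. On the right, C8 carries two hydrogens and O7 carries one, and C8-O7 drops to a single bond. The formal charges on N9 and B3 are gone from the right-hand side.

From here on, unless the sentence names something else, read every energy as electronic energy at B3LYP-D3(BJ)/def2-SVP in the gas phase and every barrier as measured from the complex of the two partners. The bond orders are of Wiberg's kind, in the IAO basis.

Take H9 on N9 and H3 on B3, and keep an eye on their distances to O7 and C8. 2% of the way along the stretch of the path in which the bonds change, the electronic energy at B3LYP-D3(BJ)/def2-SVP in the gas phase lies 4.9 kcal/mol above the complex of the two partners; H9-O7 measures 1.75 Å (bond order 0.08), H3-C8 measures 1.99 Å (0.08), H9-N9 measures 1.04 Å (0.81), B3-H3 measures 1.24 Å (0.88).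

Where on the path does the transition state lie? 40% of the stretch of the path in which the bonds change lies before the transition state.

And how high does it stand? The calculation gives a barrier of 9.4 kcal/mol at B3LYP-D3(BJ)/def2-SVP in the gas phase, in electronic energy, above the complex of the two partners. Beside that stands a barrier of 12.4 kcal/mol at ωB97M-V/def2-TZVP//B3LYP-D3(BJ)/def2-SVP in the gas phase, in electronic energy, above the complex of the two partners.

How far have the four changing bonds come at that saddle point? At the transition state the four forming and breaking bonds stand, on average, at 36% of their change in bond order; under 40% counts as early and over 60% as late, so it is early; the per cent of the stretch measures something else, the place on the way. The path has a single stage.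

Now take H9 with O7 and H3 with C8 once more. 98% of the way along the stretch of the path in which the bonds change, the electronic energy at B3LYP-D3(BJ)/def2-SVP in the gas phase lies 11.3 kcal/mol below the complex of the two partners; H9-O7 measures 0.97 Å (bond order 0.80), H3-C8 measures 1.11 Å (0.89), H9-N9 measures 1.89 Å (0.07), B3-H3 measures 2.06 Å (0.05).

From the point at 98% of that stretch the energy has 4.4 kcal/mol yet to fall to the minimum at the product end of the path. The step as a whole has a reaction energy of -15.7 kcal/mol at B3LYP-D3(BJ)/def2-SVP in the gas phase, in electronic energy, between the minima at the two ends of the path.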